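Notes to self on one ring closure. The forecaster saw the structures, the bonds that change, the level and the medium. It saw no number of the calculation.

As drawn: `C1(CCCCC1)[N:5](C(c1ccccc1)(c1ccccc1)c1ccc2c(c1)cccc2)CCC[CH2:1][Br:7]>>[Br-:7].C1([N+:5]2([CH2:1]CCC2)C(c2ccccc2)(c2ccccc2)c2ccc3c(c2)cccc3)CCCCC1`. The drawing shows a displacement of bromide by an amine of the same chain, which closes a ring.

Reading the drawing, the reactant is a neutral tertiary amine. N5 bears a cyclohexyl group, a carbon with two phenyl rings and a naphthyl ring, and a four-carbon chain with Br7 on its terminal carbon C1. The product side has a five-membered ring with a positive charge, next to a bromide anion. C1-N5 forms and Br7-C1 breaks.

The forecaster reasoned that a neutral molecule would become a separated charge pair in the gas phase, and it thought that nothing there would help the developing charges. It reasoned that this should push the barrier up. The forecaster argued that the four-carbon tether would hold N5 near C1. The forecaster judged that the five-membered closure would be favourable, and it thought that bromide would help as a good leaving group. The forecaster reasoned that the groups on N5 would be pushed together as a fourth bond formed, and it expected the transition state to pay for that. The forecaster reasoned that charge would build only as far as electrostatic attraction could hold it, so Br7-C1 should be stretched beyond its normal length at the transition state. It expected C1-N5 to be a little long there, because of the groups on N5.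

Now what the calculation gives. Both geometries and energies come from a neural network potential, OrbMol v2. Throughout, the scale is gas-phase free energy (Grimme's treatment of low modes, at 298 K and 1 atm), from the minimum at the start of the path.

The calculation assigns this ring closure a 40.5 kcal/mol barrier. The blind forecast of 27.0 kcal/mol for the barrier turned out 13.5 kcal/mol too low. Beside it stands a reaction energy that comes to 25.2 kcal/mol between the path's two minima, with the products still together as an ion pair. The path began from one initial conformer.

Then the geometry. Bond orders are Wiberg values, taken from GFN2-xTB. The two changing bonds appear as C1-N5 with a bond order of 0.39 in the transition structure and Br7-C1 with a bond order of 0.47.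

On the carbon-bromine side, the optimised structures have Br7-C1 at 1.95 Å at the path's start and Br7-C1 at 2.60 Å in the transition structure. The forecast of 2.60 Å for Br7-C1 turned out right to the printed digit.

On the carbon-nitrogen side, the computed structures have C1-N5 of length 1.53 Å in the path's last minimum and C1-N5 at 2.00 Å in the transition structure. The forecast of 2.10 Å for C1-N5 was 0.10 Å too long. The potential approximates ωB97M-V in def2-TZVPD. The reaction energy is uphill only because nothing solvates the ions in the gas phase: in a polar solvent such a ring closure runs downhill, to the ammonium salt.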